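On seeing the structures, the forecaster thought of an acyl azide with an aryl group on its carbonyl carbon. The step as drawn is `CC(C)Cc1cccc[c:1]1[C:4](=O)[N:3]=[N+:7]=[N-:6]>>CC(C)Cc1cccc[c:1]1[N:3]=[C:4]=O.[N:7]#[N:6]`. The step drawn here, read from left to right, is a Curtius rearrangement. In the reactant, the ring carbon C1 carries the carbonyl carbon C4, and C4 is bonded to its oxygen and to the azide nitrogen N3. The azide chain runs from N3 through N7 to the terminal N6. An isobutyl group stands on the ring carbon next to C1. In the products, C1 is bonded to N3, N3 is bonded to C4, and C4 keeps its oxygen, while N7 and N6 leave as dinitrogen. Three drawn changes therefore define the step: C1-N3 forms, C1-C4 breaks and N3-N7 breaks. C4-N3 also rises to a double bond, and N7-N6 to a triple bond.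

The forecaster reasoned that the aryl ring should be a good migrating group, since its pi system could stabilise the partial positive character on the bridging carbon. The forecaster judged the net effect of the isobutyl group on the barrier to be small. The forecaster inferred a definite figure for the barrier from these two points. The forecaster reasoned that loss of dinitrogen should be very favourable, so the transition state should be early. The forecaster expected C1-C4 to be stretched only modestly from its normal value. The forecaster expected the new C1-N3 bond to be long and partly formed. The forecaster pictured the migrating carbon as having only begun to bridge.

The height of the step is the first question for the calculation. What follows is electronic energy at ωB97M-V/def2-TZVP on geometries from B3LYP-D3(BJ)/def2-SVP in the gas phase wherever nothing else is named, with each barrier counted from the reactant at its lowest located minimum. For this step the calculation gives a 28.6 kcal/mol barrier in electronic energy above the reactant at its lowest located minimum at ωB97M-V/def2-TZVP//B3LYP-D3(BJ)/def2-SVP in the gas phase. The blind forecast of 28.0 kcal/mol for the barrier in electronic energy above the reactant at its lowest located minimum at ωB97M-V/def2-TZVP//B3LYP-D3(BJ)/def2-SVP in the gas phase was 0.6 kcal/mol too low, which counts as a hit. Between the two sides of the equation stands a reaction energy of -56.0 kcal/mol in electronic energy between the separate, relaxed molecules of the two sides at ωB97M-V/def2-TZVP//B3LYP-D3(BJ)/def2-SVP in the gas phase. The course between those two ends is the next matter: the path runs in one stage.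

The geometry of the saddle point comes next, beginning with the new bond. That bond comes to C1-N3 measuring 1.39 Å at the product end of the path, and the optimised structure has C1-N3 measuring 2.13 Å at the transition state. The forecast of 2.05 Å for C1-N3 was 0.08 Å too short, which counts as a hit. The old bond to the carbonyl carbon enters with C1-C4 measuring 1.49 Å at the reactant end of the path, and the saddle point has C1-C4 measuring 1.55 Å at the transition state. The forecast of 1.75 Å for C1-C4 was 0.20 Å too long. The bond to the departing nitrogen starts from N3-N7 measuring 1.23 Å at the reactant end of the path and then stands at N3-N7 measuring 1.76 Å at the transition state.

The motion across the saddle point is described by a single imaginary frequency of 576i cm-1. Of the stretching of the three forming and breaking bonds in the imaginary mode, N3-N7 makes up 71%. In the same mode, of the stretching of the three forming and breaking bonds in the imaginary mode, C1-N3 makes up 28%. For the remaining bond of the three, of the stretching of the three forming and breaking bonds in the imaginary mode, C1-C4 makes up 2%.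

Electron distribution and bond orders give a further view of this point. Charges are IAO charges and bond orders are Wiberg bond orders in the IAO basis, at B3LYP-D3(BJ)/def2-SVP. The central azide nitrogen starts with N7 with a charge of 0.36 e at the reactant end of the path and arrives at N7 with a charge of 0.15 e at the transition state. Its neighbour starts with N3 with a charge of -0.32 e at the reactant end of the path and arrives at N3 with a charge of -0.27 e at the transition state. The three reacting bonds stand at a bond order of 0.18 for C1-N3, a bond order of 0.81 for C1-C4 and a bond order of 0.52 for N3-N7. The two remaining bonds of the azide and carbonyl framework stand at a bond order of 1.40 for C4-N3 and a bond order of 2.85 for N7-N6.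

How far each bond has come is the last question. C1-N3 has made 16% of its change in bond order. For the bond to the carbonyl carbon, C1-C4 has made 22% of its change in bond order. For the bond to the departing nitrogen, N3-N7 has made 64% of its change in bond order. At the transition state, C1-N3 is less advanced than N3-N7, and at the transition state, N3-N7 is further along than C1-C4. Along the path N3-N7 changes before C1-N3, and along the path C1-C4 lags behind N3-N7. The step as a whole has a synchronicity of 0.56 at the transition state. The three forming and breaking bonds have made 34% of their change in bond order on average at the transition state. The blind forecast that the transition state would be early holds: the transition state is early.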